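`O=[C:5]=[CH:2]F.C[Si](C)(C)CC[CH:8]=[O:9]>>C[Si](C)(C)CC[C@@H:8]1[C@H:2](F)[C:5](=O)[O:9]1`

`O=[C:5]=[CH:2]Cl.C[Si](C)(C)CC[CH:8]=[O:9]>>C[Si](C)(C)CC[C@@H:8]1[C@H:2](Cl)[C:5](=O)[O:9]1`

The two reactions shown share their class: either one, taken from left to right as drawn, is a [2+2] cycloaddition of a ketene with a carbonyl compound to a beta-lactone.

The same aldehyde stands on the left-hand side of the fluoro member and of the chloro member: C8 carries a hydrogen, is double-bonded to O9, and bears a chain of two methylene groups that ends in a trimethylsilyl group. Its partner on that side is a ketene, in which C5 is double-bonded to C2 and to an oxygen, and C2 carries one hydrogen. The right-hand side of each reaction is a single molecule with a four-membered ring. The ring runs through C2, C5, O9 and C8, and the silyl chain hangs on C8. Two new bonds appear on the right-hand side: C2-C8 forms and C5-O9 forms. Two double bonds of the left-hand side are gone: C2-C5 drops to a single bond, and C8-O9 drops to a single bond. The one group that changes from member to member is the halogen on C2: fluorine in the fluoro member, chlorine in the chloro member. On the left-hand side it sits directly on C2, an atom whose bonds change; on the right-hand side it sits on that same atom, now the ring carbon bonded to C5 and C8.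

Lower means further towards the negative; at 1.0 kcal/mol or less apart, two reaction energies are too close to call; gas phase and electronic energy are common to the four reaction energies; one definition serves both members: right-hand side less left-hand side, taken between the separate, relaxed molecules of the two sides; at neither level is a structure relaxed again: reactants and products stand as optimised at B3LYP-D3(BJ)/def2-SVP.

Taken at B3LYP-D3(BJ)/def2-SVP, the reaction energy is -45.5 kcal/mol in the fluoro member's case and -39.1 kcal/mol in the chloro member's, so that the fluoro member lies 6.4 kcal/mol lower.

The fluoro member's reaction energy at B3LYP-D3(BJ)/def2-TZVP amounts to -39.8 kcal/mol, the chloro member's to -33.2 kcal/mol: the fluoro member is lower in reaction energy by 6.6 kcal/mol.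

Run the chloro member's reaction forwards and the fluoro member's backwards, on paper: the energy of that exchange is the chloro member's reaction energy less the fluoro member's.

The shifts from B3LYP-D3(BJ)/def2-SVP to B3LYP-D3(BJ)/def2-TZVP are +5.7 kcal/mol (the fluoro member) and +5.9 kcal/mol (the chloro member); the difference was +6.4 kcal/mol and becomes +6.6 kcal/mol: a change of 0.2 kcal/mol.

The count for this class covers 461 pairs built from 357 reactions: one reaction energy shifts by 6.2 kcal/mol and a pair's difference by 0.4 kcal/mol (median sizes); in eight pairs out of ten the difference changes by 1.1 kcal/mol at most; 393 pairs can be ranked at B3LYP-D3(BJ)/def2-SVP, and at B3LYP-D3(BJ)/def2-TZVP the ranking is unchanged in 382, reversed in none and lost, as too close, in 11; this pair was itself counted.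

In the case of one more pair from this class, the difference at B3LYP-D3(BJ)/def2-SVP serves as the estimate at B3LYP-D3(BJ)/def2-TZVP, to within 1.1 kcal/mol eight times out of ten; the lower member stays the lower in 382 of 393 pairs that can be ranked; single reaction energies are shifted at least twice as much, 6.2 kcal/mol against 0.4 kcal/mol in the median; the accuracy of either level is not what these counts test.

The rule, applied to this pair, misses by 0.2 kcal/mol, within the 1.1 kcal/mol allowed; at B3LYP-D3(BJ)/def2-SVP as at B3LYP-D3(BJ)/def2-TZVP, the lower reaction energy belongs to the fluoro member.

How often such an estimate holds was counted on some computed cases of the class; for further cases it may hold less often.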